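`CC(C)(C)[C:3]#[N+:1][N-:9]C.FC[C:2]#[CH:5]>>CC(C)(C)[c:3]1[n:1][n:9](C)[cH:5][c:2]1CF`

`C[N-:9][N+:1]#[C:3]C(F)(F)F.FC[C:2]#[CH:5]>>C[n:9]1[n:1][c:3](C(F)(F)F)[c:2](CF)[cH:5]1`

Each of the two reactions drawn here, read from left to right, is a 1,3-dipolar cycloaddition of a nitrile imine to an alkyne.

One change separates the two: the tert-butyl member has a tert-butyl group on C3 of the nitrile imine, and the trifluoromethyl member has a trifluoromethyl group on that same atom. Everything else is drawn alike in both. The nitrile imine is the chain C3, N1, N9: C3 is triple-bonded to N1, which bears the formal plus charge, and N9 bears the formal minus charge and a methyl group. The partner in both is propargyl fluoride, a terminal alkyne with C2 triple-bonded to C5; C5 carries the hydrogen and C2 carries a fluoromethyl group. Two bonds form, C3-C2 and N9-C5, and they close a ring of five atoms: C3, N1, N9, C5, C2. No bond is drawn as breaking; C3-N1 and C2-C5 stop being triple bonds and stay in the ring. The varied group stands directly on C3, a reacting atom and one end of the new C3-C2 bond. Each product is a pyrazole: N9 keeps its methyl group, C5 its hydrogen, C2 its fluoromethyl group and C3 the varied group, and N1 carries no substituent.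

Electronic energy and the gas phase apply to every barrier here; two barriers that lie 1.0 kcal/mol or less apart count as too close to call; no structure is optimised anew for either level: the geometries are those of B3LYP-D3(BJ)/def2-SVP; both members' barriers are counted from the separated molecules.

At M06-2X/def2-TZVP the calculation gives 6.3 kcal/mol for the tert-butyl member and 8.0 kcal/mol for the trifluoromethyl member, a gap of 1.7 kcal/mol with the tert-butyl member as the lower.

At ωB97M-V/def2-TZVP one finds a barrier of 4.9 kcal/mol for the tert-butyl member and of 6.5 kcal/mol for the trifluoromethyl member; the tert-butyl member's is the lower by 1.6 kcal/mol.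

The tert-butyl member's barrier moves by -1.4 kcal/mol from M06-2X/def2-TZVP to ωB97M-V/def2-TZVP, the trifluoromethyl member's by -1.5 kcal/mol; the gap between the two, counted as the trifluoromethyl member's barrier less the tert-butyl member's, changes from +1.7 kcal/mol to +1.6 kcal/mol, by 0.1 kcal/mol.

Taking the counted pairs of the class together, 209 pairs of 212 reactions, the median size of a barrier's move is 1.5 kcal/mol, that of a gap's move 0.2 kcal/mol; 0.4 kcal/mol or less is the move of eight gaps in ten; where the gap is called at M06-2X/def2-TZVP, in 122 pairs, the order holds at ωB97M-V/def2-TZVP in 111, turns in none and is too close to call in 11; the class's count takes in this pair too.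

With a further pair of the class in view, the gap at ωB97M-V/def2-TZVP is usually found within 0.4 kcal/mol of the gap at M06-2X/def2-TZVP; a barrier by itself moves by 1.5 kcal/mol in the median, at least twice as far as a gap (0.2 kcal/mol); how true either level is lies outside these numbers.

For this pair the gap's move is 0.1 kcal/mol: within the 0.4 kcal/mol that covers eight cases of ten; the tert-butyl member has the lower barrier at M06-2X/def2-TZVP and at ωB97M-V/def2-TZVP alike: the order holds.

How often such an estimate holds was counted on some computed cases of the class; for further cases it may hold less often.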